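`CCC[C:10]#[N+:9][CH-:7][C:8]1=[C:2]([CH3:5])CCC1>>CCC/[CH:10]=[N:9]/[CH:7]=[C:8]1/CCC[C:2]1=[CH2:5]`

`N#C[C:10]#[N+:9][CH-:7][C:8]1=[C:2]([CH3:5])CCC1>>N#C/[CH:10]=[N:9]/[CH:7]=[C:8]1/CCC[C:2]1=[CH2:5]`

One class holds both reactions shown: taken from left to right as drawn, either one is a [1,6] shift of hydrogen from a methyl group, cis to the dipole on the far carbon of the vinyl group, to the nitrile carbon of a C-vinyl nitrile ylide, giving a 2-azatriene.

The propyl member and the cyano member differ at one position: C10 bears a propyl group in the propyl member and a cyano group in the cyano member. On each left-hand side stands a nitrile ylide: C10 is triply bonded to N9, which carries a positive formal charge, and N9 is joined to C7, which carries a negative formal charge. C7 is attached to C8 of a five-membered carbocycle, C8 is double-bonded to the neighbouring ring atom C2, and C2 bears the methyl group whose carbon is C5. On each right-hand side stands an azatriene with a methylene end at C2. The right-hand side has the C10-H5 bond, which the left-hand side lacks, and the C5-H5 bond is gone. C5-C2 rises to a double bond, C8-C7 rises to a double bond, and C2-C8 drops to a single bond. The triple bond at C10 appears as a carbon-nitrogen double bond, and both formal charges are gone. The changed group sits directly on C10, one of the atoms whose bonds change, on the left-hand side and on the right-hand side alike.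

Lower means further towards the negative; at 1.0 kcal/mol or less apart, two reaction energies are too close to call; the same structures, those optimised at B3LYP-D3(BJ)/def2-SVP, are used at both levels; both reaction energies are defined alike: the difference between the reactant and the product, each at its lowest located minimum, with the left-hand side subtracted; neither the kind of energy nor the medium changes: each number is an electronic reaction energy in the gas phase.

The reaction energies at B3LYP-D3(BJ)/def2-SVP are -20.0 kcal/mol (the propyl member) and -17.8 kcal/mol (the cyano member), so that the propyl member lies 2.2 kcal/mol lower.

Taken at B3LYP-D3(BJ)/def2-TZVP, the reaction energy is -20.1 kcal/mol in the propyl member's case and -18.2 kcal/mol in the cyano member's; the difference comes to 1.9 kcal/mol, and the lower value belongs to the propyl member.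

On paper, the cyano member's reaction forwards and the propyl member's backwards add up to an exchange, whose energy is the cyano member's reaction energy less the propyl member's.

Between B3LYP-D3(BJ)/def2-SVP and B3LYP-D3(BJ)/def2-TZVP the shifts in reaction energy are -0.1 kcal/mol for the propyl member, -0.4 kcal/mol for the cyano member; the difference between the two changes by 0.3 kcal/mol, from +2.2 kcal/mol to +1.9 kcal/mol.

Within the class (123 counted pairs from 113 reactions), a reaction energy shifts by 0.7 kcal/mol in the median, a difference by 0.4 kcal/mol (sizes only); eight in ten differences change by 0.7 kcal/mol at most; ranking is possible at B3LYP-D3(BJ)/def2-SVP for 88 pairs: at B3LYP-D3(BJ)/def2-TZVP the ranking comes out the same in 77, opposite in none, too close to call in 11; this pair is one of the pairs counted for the class.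

If a further pair from the class is to be judged, take the difference as it stands at B3LYP-D3(BJ)/def2-SVP and use that value at B3LYP-D3(BJ)/def2-TZVP: eight pairs out of ten stay within 0.7 kcal/mol; in 77 of the 88 ranked pairs the lower member stays the same; single reaction energies are shifted more, but less than twice as much: 0.7 kcal/mol against 0.4 kcal/mol in the median; the 0.7 kcal/mol reflects how the differences scatter, not how accurate either level is.

Held against that rule, this pair's difference changes by 0.3 kcal/mol, within the rule's 0.7 kcal/mol; at B3LYP-D3(BJ)/def2-SVP as at B3LYP-D3(BJ)/def2-TZVP, the lower reaction energy belongs to the propyl member.

How often such an estimate holds was counted on some computed cases of the class; for further cases it may hold less often.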